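`[H]/[N:7]=[C:2](/[CH:1]=[C:3](/C)[NH2:6])[CH2:5]C`

Two bonds have to go and one has to be made. N6-H6 breaks, C5-C2 breaks, and C5-H6 forms. The starting material is `[H]/[N:7]=[C:2](/[CH:1]=[C:3](/C)[NH2:6])[CH2:5]C`. It carries an amino group on C3, an ethyl group on C2 through C5, and the carbon C1 between C3 and C2. The amino hydrogen H6 ends up on the methylene carbon C5, and the ethyl group leaves as ethane, `CC`. What stays is `[H]/[N:6]=[C:3](\C)[CH:1]=[C:2]=[NH:7]`. In the drawn structures C3-N6 rises to a double bond, C3-C1 drops to a single bond, and C2-C1 rises to a double bond, so C2 now holds two double bonds in a row, one to C1 and one to N7.

At the saddle point six of the seven named atoms make up a ring: H6, N6, C3, C1, C2 and C5. N7 stands outside that ring, attached to C2.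

A carbon-carbon bond is given up here and a cumulated product is made, which brings up the practical questions. How high is the barrier for this loss of ethane? And how much does the number depend on the level chosen for the energy? The saddle point and the minima on both sides of it were optimised once, and the other levels are single points on those structures. For the conventions: the level is B3LYP-D3(BJ)/def2-SVP in the gas phase and the energies are given in electronic energy, unless something else is named; a barrier is counted from the minimum at the reactant end of the path.

The shifts come ahead of the barriers themselves. With the dispersion term left off, set against B3LYP-D3(BJ)/def2-SVP, B3LYP/def2-SVP//B3LYP-D3(BJ)/def2-SVP moves the barrier, counted from the minimum at the reactant end of the path, by 0.2 kcal/mol, which counts as about the same, both in electronic energy in the gas phase. Next in line, set against B3LYP-D3(BJ)/def2-SVP, M06-2X/def2-TZVP//B3LYP-D3(BJ)/def2-SVP raises the barrier, counted from the minimum at the reactant end of the path, by 5.7 kcal/mol, both in electronic energy in the gas phase. For the remaining level, set against B3LYP-D3(BJ)/def2-SVP, ωB97M-V/def2-TZVP//B3LYP-D3(BJ)/def2-SVP raises the barrier, counted from the minimum at the reactant end of the path, by 6.5 kcal/mol, both in electronic energy in the gas phase.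

Now the barriers, in the same order of levels: keeping the structures of the saddle point and of the minima on both sides as B3LYP-D3(BJ)/def2-SVP gave them, the barrier in electronic energy above the minimum at the reactant end of the path in the gas phase is 65.2 kcal/mol at B3LYP-D3(BJ)/def2-SVP, 65.0 kcal/mol at B3LYP/def2-SVP, 70.9 kcal/mol at M06-2X/def2-TZVP and 71.6 kcal/mol at ωB97M-V/def2-TZVP.

What does the step cost or return from end to end? At the geometry's own level the calculation finds a reaction energy in electronic energy between the minima at the two ends of the path at B3LYP-D3(BJ)/def2-SVP in the gas phase that comes to 24.6 kcal/mol. Then comes a reaction energy in electronic energy between the minima at the two ends of the path at B3LYP/def2-SVP//B3LYP-D3(BJ)/def2-SVP in the gas phase that comes to 21.4 kcal/mol. The third entry is a reaction energy in electronic energy between the minima at the two ends of the path at M06-2X/def2-TZVP//B3LYP-D3(BJ)/def2-SVP in the gas phase that comes to 25.4 kcal/mol. The series closes with a reaction energy in electronic energy between the minima at the two ends of the path at ωB97M-V/def2-TZVP//B3LYP-D3(BJ)/def2-SVP in the gas phase that comes to 24.8 kcal/mol.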